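Start with what sits on the atoms that will react. The tetrazine `C[c:11]1[n:5][n:10][cH:7][n:1][n:9]1` is a six-membered ring of four nitrogens and two carbons. C11 carries a methyl group and C7 carries a hydrogen, and these two carbons stand opposite each other across the ring. C11 has N5 and N9 as ring neighbours, and C7 has N10 and N1. The alkyne `FC(F)(F)[C:2]#[CH:6]` has a trifluoromethyl group on C2 and a hydrogen on C6.

The step as drawn is `C[c:11]1[n:5][n:10][cH:7][n:1][n:9]1.FC(F)(F)[C:2]#[CH:6]>>C[C@:11]12[N:5]=[N:10][C@H:7]([N:1]=[N:9]1)[C:2](C(F)(F)F)=[CH:6]2`. Reading across the arrow, the alkyne adds across the ring at its two carbons. C11-C6 forms and C7-C2 forms in the same step. This pairing puts the methyl-bearing ring carbon beside the hydrogen-bearing end of the alkyne, and the hydrogen-bearing ring carbon beside the end with the trifluoromethyl group. In the product, C11 has four neighbours: the methyl carbon, N5, N9 and C6. C7 also has four: its hydrogen, N10, N1 and C2. These two carbons are now bridgeheads, and three bridges of two atoms each join them. One bridge is the pair N5 and N10, another is the pair N9 and N1, and the third is the pair C6 and C2, which still carries the trifluoromethyl group and the hydrogen. All four nitrogens are still in the product, so what is drawn here is the bridged adduct. How high is the barrier on the way to it?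

Energies are electronic, at B3LYP-D3(BJ)/def2-SVP; the barrier is counted from the complex of the two partners; each number in a solvent rests on single points at the gas-phase geometries and is set against the gas phase; 0.5 kcal/mol or less counts as about the same. For this step the calculation gives a barrier of 18.4 kcal/mol in the gas phase. The conductor-like model lowers the barrier by 0.4 kcal/mol in acetonitrile and lowers it by 0.2 kcal/mol in toluene: both count as about the same as in the gas phase. SMD raises the barrier by 1.1 kcal/mol in acetonitrile and raises it by 1.9 kcal/mol in toluene. Between the conductor-like model and SMD the barrier differs most for toluene: by 2.1 kcal/mol, SMD's being the higher. The charges are IAO charges. The labelled atoms are the ring atoms C11, N5, N10, C7, N1 and N9 of the tetrazine and the alkyne carbons C2 and C6: C11-C6 and C7-C2 form, C11-N5, C11-N9, N1-C7 and N10-C7 drop to single bonds, N5-N10 and N9-N1 rise to double bonds, and C6-C2 drops from a triple to a double bond. At the transition state the labelled atoms bear 0.11 e less charge, signs aside, than at the reactant end of the path. Take 100 steps computed alike whose labelled atoms bear over 0.10 e less charge, signs aside, at the transition state: acetonitrile in the conductor-like model lowers the barrier in 31 of them, leaves it about the same in 36 and raises it in 33; this step is among the 36 with about the same barrier; in SMD acetonitrile raises this step's barrier.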